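`[H]/[N:6]=[C:4](\C)CC[CH:1]([C:5]#N)[CH3:8]`

Trust the drawing first, and nothing else yet. C1 carries a cyano group through C5, the methyl carbon C8 with H8 on it, and a chain of two methylene carbons that leads to C4. C4 carries a methyl group of its own and a double bond to N6, and N6 bears one hydrogen. The reaction as drawn is `[H]/[N:6]=[C:4](\C)CC[CH:1]([C:5]#N)[CH3:8]>>C[C:4](CC[CH:1]=[CH2:8])([C:5]#N)[NH2:6]`. Across the arrow, C4-C5 forms and N6-H8 forms, while C1-C5 breaks and C8-H8 breaks. C1-C8 rises to a double bond, and C4-N6 drops to a single bond. The reacting atoms form a ring of six atoms at the transition state.

The forecaster reasoned that the cyano group could leave C1 as a cyanide-like unit and that the electrophilic C4 would take it up. The forecaster argued that H8 should move only once C1 had gained olefinic character. It expected C1-C5 to change earlier than C8-H8, with C8-H8 still largely intact at the saddle point. That would make two stages through one saddle point. The forecaster judged that the overall reaction should be roughly thermoneutral, which would place the transition state near the middle of the path. The forecaster reasoned that the forming bonds would only partly compensate at the saddle point for the two bonds being broken.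

Now the calculation, and first its terms: the level is B3LYP-D3(BJ)/def2-SVP in the gas phase and the energies are given in electronic energy, unless something else is named; a barrier is counted from the minimum at the reactant end of the path. Charges are IAO charges and bond orders are Wiberg bond orders in the IAO basis.

What do the four bonds look like on the climb? 26% into the stretch of the path in which the bonds change, the electronic energy at B3LYP-D3(BJ)/def2-SVP in the gas phase stands at 56.8 kcal/mol above the minimum at the reactant end of the path; C4-C5 is 2.17 Å long (bond order 0.16), N6-H8 is 1.36 Å long (0.35), C1-C5 is 1.59 Å long (0.91), C8-H8 is 1.38 Å long (0.57). Which changes first, C1-C5 or C8-H8? The blind forecast that C1-C5 would change before C8-H8 along the path does not hold: along the path C1-C5 lags behind C8-H8. Where does each of those two pass the midpoint of its change? C8-H8 reaches half of its change at 29% of the stretch of the path in which the bonds change, and C1-C5 reaches half of its change at 60% of that stretch. And how do N6-H8 and C8-H8 stand to each other? Along the path C8-H8 and N6-H8 change together. How many stages are there? The blind forecast that the path would run in two stages does not hold: the path runs in one stage.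

Where on the stretch is the saddle point? The transition state comes at 44% of the stretch of the path in which the bonds change. Which is further on there, C1-C5 or C8-H8? At the transition state, C1-C5 is less advanced than C8-H8. And the four bonds on average? The blind forecast that the transition state would be central holds: the four forming and breaking bonds have made 58% of their change in bond order at the transition state, on average: by that measure (under 40% early, over 60% late) it is central; where it lies on the way, in per cent of the stretch, is another measure.

How high is that saddle point, and does one figure suffice? The calculation gives a 77.5 kcal/mol barrier in electronic energy above the minimum at the reactant end of the path at ωB97M-V/def2-TZVP//B3LYP-D3(BJ)/def2-SVP in the gas phase. Beside it stands a 69.0 kcal/mol barrier in electronic energy above the minimum at the reactant end of the path at B3LYP-D3(BJ)/def2-SVP in the gas phase. The blind forecast of 50.0 kcal/mol for the barrier in electronic energy above the minimum at the reactant end of the path at B3LYP-D3(BJ)/def2-SVP in the gas phase was 19.0 kcal/mol too low.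

What is left of C1-C5 and C8-H8 at the last point worth inspecting? 99% into the stretch of the path in which the bonds change, the electronic energy at B3LYP-D3(BJ)/def2-SVP in the gas phase stands at 35.4 kcal/mol above the minimum at the reactant end of the path; C4-C5 is 1.55 Å long (bond order 0.93), N6-H8 is 1.02 Å long (0.89), C1-C5 is 2.21 Å long (0.11), C8-H8 is 2.11 Å long (0.03). At 99% of that stretch the path is not yet at its end: the energy there lies 22.2 kcal/mol above the minimum at the product end of the path. The step carries a 13.2 kcal/mol reaction energy in electronic energy between the minima at the two ends of the path at B3LYP-D3(BJ)/def2-SVP in the gas phase. At this level, and between those minima, the step is more uphill than the roughly thermoneutral reaction that the forecaster expected.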